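The reaction as drawn is `C[S:8][O:1][C:4]1([C:6]#[C:3]C2CCC2)CCC1>>C[S@:8](=[O:1])[C:3](C1CCC1)=[C:6]=[C:4]1CCC1`. O1 sits on C4, a carbon of a cyclobutane ring that also carries the alkyne through C6. The other alkyne carbon, C3, bears a cyclobutyl group, and S8 bears a methyl group and is joined to O1. The step drawn here, read from left to right, is a [2,3]-sigmatropic rearrangement of a propargylic sulfenate to an allenyl sulfoxide. In the drawn product, C3-S8 forms and C4-O1 breaks, O1 stays on S8, and C6 is the central carbon of an allene.

From these structures the forecaster reasoned that a sulfoxide should be much more stable than its sulfenate isomer. It reasoned that the C4-O1 bond should be somewhat weakened at a tertiary centre. It expected charge at C4 to be well tolerated, and the barrier should lie under that of a primary propargylic sulfenate. On the product side two costs were expected: the change from alkyne to allene, and an allene end poorly matched by a four-membered ring. Sulfoxide formation should still outweigh them, and the forecaster concluded that the step should run clearly downhill.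

One saddle point can carry several correct barriers, and the first choice is the kind of energy. To fix the convention, unless the sentence names something else, read every energy as electronic energy at ωB97M-V/def2-TZVP on geometries from B3LYP-D3(BJ)/def2-SVP in the gas phase and every barrier as measured from the reactant at its lowest located minimum. On that footing the calculation gives a 24.9 kcal/mol barrier above the reactant at its lowest located minimum, in electronic energy at ωB97M-V/def2-TZVP//B3LYP-D3(BJ)/def2-SVP in the gas phase. The blind forecast of 17.0 kcal/mol for the barrier in electronic energy above the reactant at its lowest located minimum at ωB97M-V/def2-TZVP//B3LYP-D3(BJ)/def2-SVP in the gas phase lies 7.9 kcal/mol under the calculated value.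

With zero-point energy the saddle point stands at a 23.3 kcal/mol barrier above the reactant at its lowest located minimum, in electronic energy with zero-point energy at ωB97M-V/def2-TZVP//B3LYP-D3(BJ)/def2-SVP in the gas phase. Enthalpy comes next, with a 23.2 kcal/mol barrier above the reactant at its lowest located minimum, in enthalpy at ωB97M-V/def2-TZVP//B3LYP-D3(BJ)/def2-SVP in the gas phase. The harmonic treatment of free energy yields a 24.3 kcal/mol barrier above the reactant at its lowest located minimum, in free energy (harmonic, 1 atm) at ωB97M-V/def2-TZVP//B3LYP-D3(BJ)/def2-SVP in the gas phase. Treating the low modes after Grimme leaves a 23.8 kcal/mol barrier above the reactant at its lowest located minimum, in free energy (low modes after Grimme, 1 atm) at ωB97M-V/def2-TZVP//B3LYP-D3(BJ)/def2-SVP in the gas phase.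

The standard state of a free energy for a dissolved species is the reference pressure or concentration to which that species is referred. The other standard state here yields a 24.3 kcal/mol barrier above the reactant at its lowest located minimum, in free energy (harmonic, 1 M) at ωB97M-V/def2-TZVP//B3LYP-D3(BJ)/def2-SVP in the gas phase. With the Grimme treatment it yields a 23.8 kcal/mol barrier above the reactant at its lowest located minimum, in free energy (low modes after Grimme, 1 M) at ωB97M-V/def2-TZVP//B3LYP-D3(BJ)/def2-SVP in the gas phase.

The geometries can stay while the level of theory changes. On the geometries optimised at B3LYP-D3(BJ)/def2-SVP, the saddle point's and those of the minima on both sides, the barrier in electronic energy above the reactant at its lowest located minimum in the gas phase comes to 22.4 kcal/mol at B3LYP-D3(BJ)/def2-SVP, 16.8 kcal/mol at B3LYP-D3(BJ)/def2-TZVP, 27.0 kcal/mol at M06-2X/def2-TZVP, 29.5 kcal/mol at ωB97X-D/def2-SVP and 24.9 kcal/mol at ωB97M-V/def2-TZVP. Each level can also be set against the one that supplied the geometries. Going from B3LYP-D3(BJ)/def2-SVP to B3LYP-D3(BJ)/def2-TZVP//B3LYP-D3(BJ)/def2-SVP, in electronic energy in the gas phase, lowers the barrier, counted from the reactant at its lowest located minimum, by 5.6 kcal/mol. In the same comparison, going from B3LYP-D3(BJ)/def2-SVP to M06-2X/def2-TZVP//B3LYP-D3(BJ)/def2-SVP, in electronic energy in the gas phase, raises the barrier, counted from the reactant at its lowest located minimum, by 4.6 kcal/mol. The third case is a change of functional on the small basis: going from B3LYP-D3(BJ)/def2-SVP to ωB97X-D/def2-SVP//B3LYP-D3(BJ)/def2-SVP, in electronic energy in the gas phase, raises the barrier, counted from the reactant at its lowest located minimum, by 7.1 kcal/mol.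

The step leads to the allenyl sulfoxide. It ends with a reaction energy that comes to 2.7 kcal/mol between the minima at the two ends of the path, in electronic energy at ωB97M-V/def2-TZVP//B3LYP-D3(BJ)/def2-SVP in the gas phase. The step also has a reaction energy that comes to 1.9 kcal/mol between the reactant and the product, each at its lowest located minimum, in electronic energy at ωB97M-V/def2-TZVP//B3LYP-D3(BJ)/def2-SVP in the gas phase. The blind forecast of -15.0 kcal/mol for the reaction energy in electronic energy between the reactant and the product, each at its lowest located minimum at ωB97M-V/def2-TZVP//B3LYP-D3(BJ)/def2-SVP in the gas phase lies 16.9 kcal/mol under the calculated value. By experiment this kind of rearrangement runs downhill, even where a calculation makes it uphill: in solution, propargylic sulfenates as a rule turn wholly into the allenyl sulfoxides.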